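Start with what hangs on the ring in `CC[n:7]1[n:3][c:4](C2CC2)[o:2][c:8]1=O`. It is a ring of five atoms, running N7, N3, C4, O2, C8 and back to N7. An ethyl group sits on N7 and a cyclopropyl group sits on C4. C8 carries the carbonyl oxygen outside the ring and lies between N7 and O2, while C4 lies between N3 and O2. The drawing has no formal charges on this molecule. The whole step as drawn: `CC[n:7]1[n:3][c:4](C2CC2)[o:2][c:8]1=O>>CC[N-:7][N+:3]#[C:4]C1CC1.O=[C:8]=[O:2]`. As drawn, from left to right, this step is a loss of carbon dioxide from a 1,3,4-oxadiazol-2(3H)-one to a nitrile imine. Two bonds break, C4-O2 and N7-C8, one on each side of the C8-O2 link. C8, O2 and the carbonyl oxygen make up the carbon dioxide, `O=[C:8]=[O:2]`, and C8-O2 rises to a double bond. The other product, `CC[N-:7][N+:3]#[C:4]C1CC1`, has lost the five-membered ring and is an open chain. What is new in it is the triple bond drawn at C4-N3, with C4 bearing the cyclopropyl group, N3 a formal plus charge, and N7 a formal minus charge beside its ethyl group. In the steps of this class one molecule passes through the saddle point; either barrier is a height above the reactant at its lowest located minimum; energies, harmonic frequencies and geometries are from B3LYP-D3(BJ)/def2-SVP, the gas ideal, 1 atm, 298.15 K. To reach a free energy of activation the electronic barrier is corrected for zero-point energy, for thermal enthalpy and, through minus the temperature times its change, for entropy. This step has an electronic barrier of 51.9 kcal/mol; in free energy it stands at 48.0 kcal/mol: a correction of -3.9 kcal/mol. One molecule keeps its translation and nearly all its rotation: the entropy term alone comes to -1.5 kcal/mol. Four in five corrections among 111 counted steps of this class fall between -5.7 kcal/mol and -4.2 kcal/mol; the median is -4.8 kcal/mol; the step told here lies over that range. The rule to carry over: electronic barrier less 4.8 kcal/mol gives the barrier in free energy, within 0.9 kcal/mol for at least four in five counted steps. The rule's answer for this step is 47.1 kcal/mol, the calculated barrier 48.0 kcal/mol; they part by 0.9 kcal/mol: inside the margin; the margin is the greater distance from the median to an end of the range, so a step past the end nearer the median may still fall inside it.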